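Start with what sits on the reacting atoms, and keep the reaction as drawn in front of you: `CC(C)O[C:4](=[O:9])[CH:5]=[C:1]=[O:7].CC(C)[CH:10]=[O:2]>>CC(C)O[C:4]1=[CH:5][C:1](=[O:7])[O:2][C@H:10](C(C)C)[O:9]1`. What do you see at C1? It is the ketene carbon, double-bonded to O7 on one side and to C5 on the other, with nothing else on it. C5 carries one hydrogen and is joined by a single bond to C4. And C4? It is the carbonyl carbon of an ester group, with O9 as its carbonyl oxygen and an isopropoxy group on its other side. The second molecule is an aldehyde: C10 carries one hydrogen and an isopropyl group, and O2 is its carbonyl oxygen.

Now, which atoms can reach which? The chain O9, C4, C5, C1 has an oxygen at one end and a carbon at the other, and the aldehyde brings one carbon and one oxygen. Pair them head to tail and you have O9 on C10 and O2 on C1. Two bonds form, O9-C10 and C1-O2, and nothing breaks outright. How big is the ring in the product? Count round it: C4, C5, C1, O2, C10, O9. That makes six atoms, four from the ester-ketene molecule and two from the aldehyde.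

What becomes of the double bonds? Read them off the product. O9-C4 drops to a single bond, and so do C5-C1 and C10-O2, while C4-C5 rises to a double bond. C1 keeps O7 as a carbonyl oxygen as drawn and now also holds O2. C4 holds O9, the isopropoxy oxygen and its double bond to C5. C10 has become a stereocentre, bearing hydrogen, the isopropyl group, O2 and O9. All of this belongs to the same step.

How high is the barrier to this step? Energies are electronic, at B3LYP-D3(BJ)/def2-SVP; the barrier is counted from the complex of the two partners; each number in a solvent rests on single points at the gas-phase geometries and is set against the gas phase; 0.5 kcal/mol or less counts as about the same. For the two partners, the calculation finds a barrier of 5.3 kcal/mol in the gas phase. Acetonitrile raises the barrier by 0.7 kcal/mol in the conductor-like model and raises it by 0.1 kcal/mol in SMD: the second counts as about the same as in the gas phase. Toluene raises the barrier by 0.5 kcal/mol in the conductor-like model and leaves it unchanged to the tenth of a kcal/mol in SMD: both count as about the same as in the gas phase. In the conductor-like model the barrier comes out about the same in acetonitrile and in toluene: 0.2 kcal/mol apart. The charges are IAO charges. The labelled atoms are the ring atoms C1, O2, C4, C5, O9 and C10 of the product as drawn, with O7 on C1; at them O9-C10 and C1-O2 are the new bonds, O9-C4, C5-C1 and C10-O2 drop to a single bond, and C4-C5 rises to a double bond. The labelled atoms bear about as much charge, whatever its sign, at the transition state as at the reactant end of the path. Of every 100 steps computed alike whose labelled atoms bear about as much charge, signs aside, at the transition state, acetonitrile in the conductor-like model lowers the barrier in 46, leaves it about the same in 36 and raises it in 18: this step is one of the 18 with the higher barrier; in SMD acetonitrile leaves this step's barrier about the same.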